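`C/[CH:9]=[CH:2]/[CH:4]=[CH2:5].CC(C)OC[CH:6]=[O:7]`

The ring to watch is the one the reacting atoms form at the saddle point: six atoms, running C5, C4, C2, C9, O7, C6 and back to C5, and all of them come from this reaction: `C/[CH:9]=[CH:2]/[CH:4]=[CH2:5].CC(C)OC[CH:6]=[O:7]>>CC(C)OC[C@H:6]1[CH2:5][CH:4]=[CH:2][C@H:9](C)[O:7]1`. As drawn, from left to right, this step is a hetero-Diels-Alder reaction of a diene with a heterodienophile.

Reading the drawing at the desk, the diene `[CH2:5]=[CH:4]/[CH:2]=[CH:9]/C` carries a methyl group on C9 and ends in a bare methylene at C5. The other partner, `CC(C)OC[CH:6]=[O:7]`, is an aldehyde: C6 is the carbonyl carbon, O7 its oxygen, and C6 also carries the ether chain. Two bonds form, C5-C6 and C9-O7. C6-O7, C5-C4 and C2-C9 each drop to a single bond, and C4-C2 rises to a double bond. What comes out is a six-membered ring holding one oxygen, with the methyl group on C9 and the ether chain on C6: `CC(C)OC[C@H]1CC=C[C@H](C)O1`. The saddle point on this path is exo.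

That saddle point and the minima on both sides were optimised at B3LYP-D3(BJ)/def2-SVP, and every other level here is a single point on those same structures. For anyone planning a reaction around a computed barrier, the open questions are plain. How high is this saddle point? How far does that figure differ from level to level, on structures that stay put? The level is B3LYP-D3(BJ)/def2-SVP in the gas phase, the energies are given in electronic energy and a barrier is counted from the separated molecules, unless something else is named.

Take the level with the same basis set as the geometry's own. Going from B3LYP-D3(BJ)/def2-SVP to ωB97X-D/def2-SVP//B3LYP-D3(BJ)/def2-SVP, in electronic energy in the gas phase, raises the barrier, counted from the separated molecules, by 3.2 kcal/mol. Two levels remain, and they share one basis set between them. Going from B3LYP-D3(BJ)/def2-SVP to M06-2X/def2-TZVP//B3LYP-D3(BJ)/def2-SVP, in electronic energy in the gas phase, raises the barrier, counted from the separated molecules, by 6.3 kcal/mol. The other of the pair comes next, on the same structures. Going from B3LYP-D3(BJ)/def2-SVP to ωB97M-V/def2-TZVP//B3LYP-D3(BJ)/def2-SVP, in electronic energy in the gas phase, raises the barrier, counted from the separated molecules, by 5.6 kcal/mol.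

Those are differences, and a chemist reading a paper meets the barrier itself. How high, then, is the saddle point at each level? The starting figure is a 15.1 kcal/mol barrier in electronic energy above the separated molecules at B3LYP-D3(BJ)/def2-SVP in the gas phase. Next in the same order of levels comes an 18.3 kcal/mol barrier in electronic energy above the separated molecules at ωB97X-D/def2-SVP//B3LYP-D3(BJ)/def2-SVP in the gas phase. After it stands a 21.4 kcal/mol barrier in electronic energy above the separated molecules at M06-2X/def2-TZVP//B3LYP-D3(BJ)/def2-SVP in the gas phase. The row closes with a 20.7 kcal/mol barrier in electronic energy above the separated molecules at ωB97M-V/def2-TZVP//B3LYP-D3(BJ)/def2-SVP in the gas phase.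

Now the product side of the path. How much energy lies between the two separate molecules and the ring product? The row opens with a reaction energy of -28.8 kcal/mol in electronic energy between the separate, relaxed molecules of the two sides at B3LYP-D3(BJ)/def2-SVP in the gas phase. Next in line stands a reaction energy of -34.7 kcal/mol in electronic energy between the separate, relaxed molecules of the two sides at ωB97X-D/def2-SVP//B3LYP-D3(BJ)/def2-SVP in the gas phase. Then comes a reaction energy of -28.8 kcal/mol in electronic energy between the separate, relaxed molecules of the two sides at M06-2X/def2-TZVP//B3LYP-D3(BJ)/def2-SVP in the gas phase. The row closes with a reaction energy of -29.1 kcal/mol in electronic energy between the separate, relaxed molecules of the two sides at ωB97M-V/def2-TZVP//B3LYP-D3(BJ)/def2-SVP in the gas phase.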